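`CS[C:9]([O:2][CH2:5][CH:6]=[CH2:7])=[S:3]`

A: C9 carries a methylthio group, O2 and a double-bonded S3, and O2 carries the allyl chain through its methylene C5, with C7 as the terminal alkene carbon: `CS[C:9]([O:2][CH2:5][CH:6]=[CH2:7])=[S:3]>>CS[C:9](=[O:2])[S:3][CH2:7][CH:6]=[CH2:5]`.

B: What has to change?

A: S3-C7 forms and O2-C5 breaks. C9-O2 rises to a double bond and S3-C9 drops to a single bond. C5-C6 rises to a double bond and C6-C7 drops to a single bond. As drawn, from left to right, this step is a concerted [3,3] rearrangement of an O-allylic thiono compound to the S-allylic thiolo compound.

B: What would one expect from the structures alone?

A: The forecaster reasoned that the step would trade a carbon-sulfur double bond for a stronger carbon-oxygen double bond. The step should therefore be strongly exothermic, and the transition state should come early. The forecaster expected one transition state, no intermediate and a path in one stage.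

B: And the two bonds against each other?

A: The forecaster thought that S3 would be large, soft and strongly nucleophilic. It reasoned that the O2-C5 bond would be fairly strong. S3-C7 should therefore change ahead of O2-C5 along the path.

B: How high would the barrier be?

A: It reasoned that eclipsing along the allyl chain would make the boat arrangement of the six atoms costlier than a chair. That penalty should push the barrier up.

B: Then follow the path. Which bonds do we watch?

A: Unless something else is named, an energy here is an electronic energy at B3LYP-D3(BJ)/def2-SVP in the gas phase, and a barrier is counted from the minimum at the reactant end of the path. The path computed for this step runs through the boat saddle point. By bond order is meant the Wiberg bond order in the IAO basis. Watch S3-C7 and O2-C5: 1% into the stretch of the path in which the bonds change, the electronic energy at B3LYP-D3(BJ)/def2-SVP in the gas phase stands at 14.6 kcal/mol above the minimum at the reactant end of the path; S3-C7 is 2.82 Å long (bond order 0.05), O2-C5 is 1.50 Å long (0.84).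

B: Where does the transition state lie?

A: The transition state lies at 37% of the stretch of the path in which the bonds change.

B: And by bond order?

A: The blind forecast that the transition state would be early does not hold: the two forming and breaking bonds have made 43% of their change in bond order at the transition state, on average: by that measure (under 40% early, over 60% late) it is central; where it lies on the way, in per cent of the stretch, is another measure.

B: Do S3-C7 and O2-C5 change together or one after the other?

A: The blind forecast that S3-C7 would change before O2-C5 along the path stays open: the calculation does not settle it. At the transition state, O2-C5 is further along than S3-C7. O2-C5 is half changed at 34% of the stretch of the path in which the bonds change, and S3-C7 is half changed at 50% of that stretch.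

B: In how many stages do the bonds change?

A: The blind forecast that the path would run in one stage holds: along the path the bonds change in one stage.

B: How high is the barrier?

A: The calculation gives a barrier in electronic energy above the minimum at the reactant end of the path at ωB97M-V/def2-TZVP//B3LYP-D3(BJ)/def2-SVP in the gas phase that comes to 31.3 kcal/mol. Beside it stands a barrier in electronic energy above the minimum at the reactant end of the path at B3LYP-D3(BJ)/def2-SVP in the gas phase that comes to 26.1 kcal/mol. The blind forecast of 31.0 kcal/mol for the barrier in electronic energy above the minimum at the reactant end of the path at B3LYP-D3(BJ)/def2-SVP in the gas phase was 4.9 kcal/mol too high.

B: Where do S3-C7 and O2-C5 stand further on?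

A: 100% into the stretch of the path in which the bonds change, the electronic energy at B3LYP-D3(BJ)/def2-SVP in the gas phase stands at 5.7 kcal/mol above the minimum at the reactant end of the path; S3-C7 is 1.97 Å long (bond order 0.89), O2-C5 is 2.50 Å long (0.03). At 100% of that stretch the path is not yet at its end: the energy there lies 16.6 kcal/mol above the minimum at the product end of the path. The step has a reaction energy of -10.9 kcal/mol in electronic energy between the minima at the two ends of the path at B3LYP-D3(BJ)/def2-SVP in the gas phase.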